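Let us put path 1 on the board as drawn: `C/[CH:2]=[CH:1]/[CH:4]=[CH:9]/CO.FC(F)C[CH:8]=[O:3]>>C[C@@H:2]1[CH:1]=[CH:4][C@H:9](CO)[O:3][C@@H:8]1CC(F)F`. Start with the diene, `C/[CH:2]=[CH:1]/[CH:4]=[CH:9]/CO`. Its chain runs C2, C1, C4, C9, with double bonds C2-C1 and C4-C9. The two ends carry different groups: C2 bears a methyl group and C9 a hydroxymethyl group. Now the aldehyde, `FC(F)C[CH:8]=[O:3]`. C8 of its C8-O3 double bond carries a hydrogen and a methylene group, and that methylene leads on to a carbon with two fluorines.

Each end of the diene can take either atom of the aldehyde, and that is the fork. In one pairing C2-C8 and C9-O3 form; in the other C9-C8 and C2-O3 form. Either way two bonds form and a six-membered ring closes. C1-C4 rises to a double bond, while C2-C1, C4-C9 and C8-O3 each drop to a single bond.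

Path 1 and path 2 take the C2-C8 pairing and end in `C[C@@H:2]1[CH:1]=[CH:4][C@H:9](CO)[O:3][C@@H:8]1CC(F)F` and `C[C@H:2]1[CH:1]=[CH:4][C@@H:9](CO)[O:3][C@@H:8]1CC(F)F`. There O3 links C9 and C8, and the carbon with the fluorinated chain stands next to the carbon with the methyl group. Path 3 and path 4 take the C9-C8 pairing and end in `C[C@H:2]1[CH:1]=[CH:4][C@@H:9](CO)[C@@H:8](CC(F)F)[O:3]1` and `C[C@H:2]1[CH:1]=[CH:4][C@@H:9](CO)[C@H:8](CC(F)F)[O:3]1`. There O3 links C2 and C8, and the carbon with the fluorinated chain stands next to the carbon with the hydroxymethyl group. Within each pair the bonds are identical and the name differs: path 1 and path 3 are endo, path 2 and path 4 are exo.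

Several questions lie open. How far have the new bonds come at each transition state? How high is each barrier? Do the paths part by pairing, or by endo and exo? Within one path, how do the two new bonds compare?

We need a yardstick for the first question: by bond order is meant the Wiberg bond order in the IAO basis, at B3LYP-D3(BJ)/def2-SVP. The optimised structure on path 1 has lengths of 2.01 Å for C2-C8 and 2.08 Å for C9-O3 at the transition state of path 1, and on average the two forming bonds stand at 42% of their change in bond order. Path 3, the endo path of the C9-C8 pairing, has lengths of 1.99 Å for C9-C8 and 2.05 Å for C2-O3 at the transition state of path 3, and on average the two forming bonds stand at 44% of their change in bond order. Path 2 takes us back to the C2-C8 pairing with lengths of 2.06 Å for C2-C8 and 2.06 Å for C9-O3 at the transition state of path 2, and on average the two forming bonds stand at 42% of their change in bond order. Path 4, the exo path of the C9-C8 pairing, has lengths of 2.06 Å for C9-C8 and 2.03 Å for C2-O3 at the transition state of path 4, and on average the two forming bonds stand at 42% of their change in bond order.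

Now for the barriers. Unless something else is named, barriers are counted from the separated molecules and given in electronic energy, in the gas phase, at ωB97M-V/def2-TZVP//B3LYP-D3(BJ)/def2-SVP. In rising order of the barrier in electronic energy above the separated molecules at ωB97M-V/def2-TZVP//B3LYP-D3(BJ)/def2-SVP in the gas phase: path 1, 19.7 kcal/mol, and path 2, 20.4 kcal/mol, about the same; path 3, 22.1 kcal/mol, and path 4, 22.9 kcal/mol, about the same.

We turn to the two paths of the C2-C8 pairing: the barrier in electronic energy above the separated molecules at ωB97M-V/def2-TZVP//B3LYP-D3(BJ)/def2-SVP in the gas phase of path 1 and that of path 2 lie 0.7 kcal/mol apart, which counts as about the same. Path 1 and path 2 lie too close to name a winner. Next come the endo paths of the two pairings: the barrier in electronic energy above the separated molecules at ωB97M-V/def2-TZVP//B3LYP-D3(BJ)/def2-SVP in the gas phase of path 3 lies 2.4 kcal/mol above that of path 1. Across the fork, path 4 comes in as well: the barrier in electronic energy above the separated molecules at ωB97M-V/def2-TZVP//B3LYP-D3(BJ)/def2-SVP in the gas phase of path 1 lies 3.2 kcal/mol below that of path 4.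

What about the products, measured against the starting molecules? In rising order of the reaction energy in electronic energy between the separate, relaxed molecules of the two sides at ωB97M-V/def2-TZVP//B3LYP-D3(BJ)/def2-SVP in the gas phase: path 1, -31.3 kcal/mol, and path 2, -31.3 kcal/mol, and path 3, -30.7 kcal/mol, about the same; path 4, -29.6 kcal/mol.

Where along the path do the saddle points stand? The transition state is central in all four paths. How evenly do the two new bonds form? In the C2-C8 pairing, path 1 shows a synchronicity of 0.78 at the transition state of path 1 and path 2 shows a synchronicity of 0.83 at the transition state of path 2. In the C9-C8 pairing, path 3 shows a synchronicity of 0.82 at the transition state of path 3 and path 4 shows a synchronicity of 0.86 at the transition state of path 4.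

Which of the two new bonds has come further on path 1? At the transition state of path 1, C9-O3 is less advanced than C2-C8. And on path 3? C9-C8 is further along than C2-O3 at the transition state of path 3.

Finally we look again at path 1, which shows a barrier on path 1 of 12.9 kcal/mol in electronic energy above the separated molecules at B3LYP-D3(BJ)/def2-SVP in the gas phase. Path 2 shows a barrier on path 2 of 12.6 kcal/mol in electronic energy above the separated molecules at B3LYP-D3(BJ)/def2-SVP in the gas phase.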